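`[BH3-:4][NH3+:8].FC(F)(F)[C:7](c1ccccn1)=[O:2]>>[BH2:4][NH2:8].FC(F)(F)[C@H:7](c1ccccn1)[OH:2]`

`[BH3-:4][NH3+:8].COc1cccc([C:7](C(F)(F)F)=[O:2])c1>>[BH2:4][NH2:8].COc1cccc([C@@H:7](C(F)(F)F)[OH:2])c1`

One class holds both reactions shown: taken from left to right as drawn, either one is a transfer of two hydrogens from an amine borane to a carbonyl group.

In both the 2-pyridyl member and the 3-methoxyphenyl member, the same amine borane stands on the left, with H4 on boron B4 and H8 on nitrogen N8, and these two atoms carry the formal charges. Beside it stands a ketone whose carbonyl carbon C7 is double-bonded to O2 and carries a trifluoromethyl group and one ring group. On the right of each arrow stand two neutral molecules. One is the boron-nitrogen compound, with B4 and N8 still bonded and two hydrogens left on each. The other is a secondary alcohol, with the former H4 on C7 and the former H8 on O2.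

Two bonds are new on the right, H4-C7 and H8-O2. Two are gone, B4-H4 and H8-N8. C7-O2 drops to a single bond. All of this is the same in both members.

The one group that is changed is the ring group on C7. In the 2-pyridyl member, the ring carbon bonded to C7 has the ring nitrogen right next to it. In the 3-methoxyphenyl member, a benzene ring is bonded to C7, and one ring carbon lies between the point of attachment and the carbon bearing the methoxy group. On the left and on the right alike, the changed group is bonded directly to C7, an atom whose bonds change. Its ring nitrogen or methoxy group lies beyond that, on atoms with no bond change.

One definition serves both members: right-hand side less left-hand side, taken between the separate, relaxed molecules of the two sides; the four reaction energies are electronic energies, computed for the gas phase; the structures of reactants and products were optimised once, at B3LYP-D3(BJ)/def2-SVP, and both levels use them; lower means more negative or less positive, and a lower member is named only where the two differ by more than 1.0 kcal/mol.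

At B3LYP-D3(BJ)/def2-SVP the reaction energy of the 2-pyridyl member is -29.6 kcal/mol and that of the 3-methoxyphenyl member -23.2 kcal/mol; the two differ by 6.4 kcal/mol, with the 2-pyridyl member the lower.

The reaction energies at B3LYP-D3(BJ)/def2-TZVP are -29.9 kcal/mol (the 2-pyridyl member) and -23.7 kcal/mol (the 3-methoxyphenyl member): a difference of 6.2 kcal/mol, and the 2-pyridyl member lies lower.

The difference, the 3-methoxyphenyl member's reaction energy less the 2-pyridyl member's, is what a formal exchange would cost or give: the 3-methoxyphenyl member's reaction forwards together with the 2-pyridyl member's backwards.

The step from B3LYP-D3(BJ)/def2-SVP to B3LYP-D3(BJ)/def2-TZVP changes the reaction energy of the 2-pyridyl member by -0.3 kcal/mol and that of the 3-methoxyphenyl member by -0.5 kcal/mol; with its sign, the difference is +6.4 kcal/mol before and +6.2 kcal/mol after the change, 0.2 kcal/mol apart.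

The count for this class covers 275 pairs built from 255 reactions: signs aside, the median is 0.5 kcal/mol for a reaction energy's shift and 0.4 kcal/mol for a difference's change, and 0.9 kcal/mol bounds the change in eight pairs out of ten; ranking is possible at B3LYP-D3(BJ)/def2-SVP for 200 pairs: at B3LYP-D3(BJ)/def2-TZVP the ranking comes out the same in 189, opposite in none, too close to call in 11; this pair was itself counted for the class.

On a further pair from this class, the difference at B3LYP-D3(BJ)/def2-SVP serves as the estimate at B3LYP-D3(BJ)/def2-TZVP, to within 0.9 kcal/mol eight times out of ten; in 189 of the 200 ranked pairs the lower member stays the same; single reaction energies are shifted more, but less than twice as much: 0.5 kcal/mol against 0.4 kcal/mol in the median; the counts compare one setting with the other and give no verdict on either level.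

This pair's own difference changes by 0.2 kcal/mol between the two settings, within the rule's 0.9 kcal/mol; the ranking is the same both times: the 2-pyridyl member lies lower at B3LYP-D3(BJ)/def2-SVP and at B3LYP-D3(BJ)/def2-TZVP.

How often such an estimate holds was counted on some computed cases of the class; for further cases it may hold less often.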